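For the reaction `C=CC[N+:1](=[CH2:7])[O-:8].CC/[CH:5]=[CH:6]/C=O>>C=CC[N:1]1[CH2:7][C@@H:5](CC)[C@H:6](C=O)[O:8]1`, how far along its path does the saddle point lie, and where does that place this step among the steps of its class?

The bonds to be made are C7-C5 and O8-C6. As drawn, C7-N1 drops to a single bond and C5-C6 drops to a single bond; each of these two starts as a double bond. As drawn, from left to right, this step is a 1,3-dipolar cycloaddition of a nitrone to an alkene.

The nitrone `C=CC[N+:1](=[CH2:7])[O-:8]` holds three of the reacting atoms in a chain: C7, N1 and O8. C7 is a methylene end doubly bonded to N1, N1 carries the formal positive charge, and O8, singly bonded to N1, carries the formal negative charge. N1 also bears an allyl group, whose own carbon-carbon double bond stands apart from the reacting atoms and is drawn unchanged in the product. The alkene `CC/[CH:5]=[CH:6]/C=O` is an unsaturated aldehyde of five carbons. Its double bond joins C5 and C6, and each of these two atoms carries one hydrogen. C5 bears an ethyl group. C6 bears the aldehyde group, whose carbon-oxygen double bond is also drawn unchanged in the product. The ethyl group and the aldehyde group are drawn trans across the double bond. So C7, the methylene end of the nitrone, meets C5, the carbon with the ethyl group, and O8 meets C6, the carbon with the aldehyde group.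

The product `C=CC[N:1]1[CH2:7][C@@H:5](CC)[C@H:6](C=O)[O:8]1` has a five-membered ring, read round as N1, C7, C5, C6, O8. N1-O8 is drawn as a single bond in the nitrone and in this ring alike. N1 keeps the allyl group and carries no formal charge in the product, and O8 carries none either. C7 is now a ring methylene between N1 and C5. C5 carries the ethyl group and one hydrogen, C6 the aldehyde group and one hydrogen, and both are drawn as stereocentres with a defined configuration.

At the saddle point the reacting atoms form a ring of five atoms, and the shape there is endo, with the aldehyde's carbonyl group s-cis to the reacting C5-C6 double bond. A path was followed from this saddle point down to both ends.

How far a bond has come means the share that it has made of its change in Wiberg bond order between the path's two ends; energies are electronic, at B3LYP-D3(BJ)/def2-SVP, in the gas phase, counted from the complex of the two partners. This step's barrier is 10.3 kcal/mol and its reaction energy -18.5 kcal/mol. The saddle point in numbers: C7-C5 2.00 Å (bond order 0.49) and O8-C6 2.35 Å (bond order 0.22). There the two forming bonds have come 36% of their way on the mean; in its class, 415 steps computed alike, the median is 39% and eight of ten lie between 30% and 42%: this step lies inside that span. Of these steps the half with a reaction energy of -20.9 kcal/mol or under has its saddle points at a median of 37%, the other half at 41%: in this class the bonds have come less far at the saddle points of the more downhill steps; this step is of the less downhill half. Beside two other classes computed alike, from the most downhill on, each with its median reaction energy and the median of how far the bonds have come at its saddle points: 65 steps of the kind a loss of carbon dioxide from a dioxazolone to an isocyanate (the Lossen type): -46.0 kcal/mol, 45%; this step's own class, 415 steps: -20.9 kcal/mol, 39%; 333 steps of the kind a cheletropic loss of carbon monoxide from a cyclic ketone to a diene: +28.4 kcal/mol, 58%. Within 9 points of the median of this step's class: there lie eight of ten or more of its steps, and so much a next step of the class has to allow for; less far the more downhill that next step is.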